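`C[Si](C)(C)[C@H:9]1[C:5](=O)[CH:3]=[C:2]1c1ncco1`

The question is what exchanging the oxazol-2-yl group on C2 for bromo does to the barrier of the ring opening of a cyclobutenone to a vinylketene.

The reactants are `C[Si](C)(C)[C@H:9]1[C:5](=O)[CH:3]=[C:2]1c1ncco1` for the oxazol-2-yl member and `C[Si](C)(C)[C@H:9]1[C:5](=O)[CH:3]=[C:2]1Br` for the bromo member. Each has a four-membered ring of C2, C3, C5 and C9. C5 bears the carbonyl oxygen, C9 bears the trimethylsilyl group, and C2 bears the group that varies. One bond breaks, C5-C9. C5-C3 and C2-C9 each rise to a double bond, and C3-C2 drops to a single bond, giving `C[Si](C)(C)/[CH:9]=[C:2](/[CH:3]=[C:5]=O)c1ncco1` and `C[Si](C)(C)/[CH:9]=[C:2](\Br)[CH:3]=[C:5]=O`. The varied group stands on an atom next to C9, one end of the breaking bond, and both ring bonds of C2 change order.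

The forecaster reasoned that the oxazol-2-yl ring could accept some of the electron density spreading over C9, C2, C3 and C5, and that this would stabilise the transition state beyond the closed reactant. The forecaster thought that bromine would offer only weak lone-pair donation and an inductive pull, and that this would help less than conjugation. It expected the oxazol-2-yl ring to be pushed toward the outward-rotating trimethylsilyl group at some cost, but it judged the conjugative gain to be the greater term. The forecaster concluded that the oxazol-2-yl member would have the lower barrier, and the forecaster guessed a definite gap in its favour.

Barriers are counted from the reactant at its lowest located minimum; unless something else is named they are given in electronic energy, in the gas phase, at ωB97M-V/def2-TZVP//B3LYP-D3(BJ)/def2-SVP. On the order of the two barriers, the blind forecast that the oxazol-2-yl member would have the lower barrier does not hold: the barrier in electronic energy above the reactant at its lowest located minimum at ωB97M-V/def2-TZVP//B3LYP-D3(BJ)/def2-SVP in the gas phase for the oxazol-2-yl member, 27.9 kcal/mol, is higher than that for the bromo member, 26.3 kcal/mol. The blind forecast of 1.5 kcal/mol for the gap by which the oxazol-2-yl member would lie below the other, both barriers taken in electronic energy above the reactant at its lowest located minimum at ωB97M-V/def2-TZVP//B3LYP-D3(BJ)/def2-SVP in the gas phase, came out 3.1 kcal/mol too large. For the exchange on C2, the barrier in electronic energy above the reactant at its lowest located minimum at ωB97M-V/def2-TZVP//B3LYP-D3(BJ)/def2-SVP in the gas phase of the bromo member lies 1.6 kcal/mol below that of the oxazol-2-yl member.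

At the transition state the bond to ask about is C5-C9, with the charges on C5 and C9 beside it. Charges are IAO charges and bond orders are Wiberg bond orders in the IAO basis, at B3LYP-D3(BJ)/def2-SVP. For this bond and its two end atoms, the two members are about the same in the share of its change in bond order that C5-C9 has made, the charge on C5 and the charge on C9, all at the transition state. As for the place of the saddle point on the path, the transition state is central in both members.

At the end of the step, the reaction energy in electronic energy between the separate, relaxed molecules of the two sides at ωB97M-V/def2-TZVP//B3LYP-D3(BJ)/def2-SVP in the gas phase for the bromo member, -1.6 kcal/mol, is lower than that for the oxazol-2-yl member, 0.4 kcal/mol. Finally, for the level that supplied the geometries, the barrier in electronic energy above the reactant at its lowest located minimum at B3LYP-D3(BJ)/def2-SVP in the gas phase for the bromo member, 22.5 kcal/mol, is lower than that for the oxazol-2-yl member, 24.9 kcal/mol.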